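How do the two new carbon-carbon bonds of the step `C/[N+:5]([CH2-:9])=[CH:7]/[C:4](C)=O.CC(=O)[C:1](C)=[CH2:2]>>CC(=O)[C@:1]1(C)[C@@H:7]([C:4](C)=O)[N:5](C)[CH2:9][CH2:2]1` form along the reaction path, and how high is its barrier?

Start with the groups on the reacting atoms. In `C/[N+:5]([CH2-:9])=[CH:7]/[C:4](C)=O`, C9 is a methylene end with a formal negative charge, bonded to N5. N5 has a formal positive charge, carries a methyl group and is double-bonded to C7. C7 carries one hydrogen and an acetyl group, attached through C4. In `CC(=O)[C:1](C)=[CH2:2]`, C1 carries a methyl group and an acetyl group and is double-bonded to C2, which is a methylene end.

The step drawn here, read from left to right, is a 1,3-dipolar cycloaddition of an azomethine ylide to an alkene.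

Reading the drawing, C7-C1 and C9-C2 are the two bonds that form, and C1-C2 and N5-C7 each drop to a single bond. C7 and C1 each hold an acetyl group, so these groups end up on neighbouring ring atoms. C9 and C2 are both methylene carbons, so the other new bond joins two methylene ends. The product `C[C:4](=O)[C@H:7]1[N:5](C)[CH2:9][CH2:2][C@:1]1(C)C(C)=O` contains a five-membered ring. This path runs through the endo transition state, the reference group being the acetyl group on C1.

Throughout, energies are given in electronic energy at B3LYP-D3(BJ)/def2-SVP in the gas phase and a barrier is counted from the complex of the two partners, unless something else is named. Likewise, charges are IAO charges and bond orders are Wiberg bond orders in the IAO basis.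

The atoms to watch are C7, C1, C9 and C2: at 1% of the stretch of the path in which the bonds change, the electronic energy at B3LYP-D3(BJ)/def2-SVP in the gas phase is 1.4 kcal/mol above the complex of the two partners, with C7-C1 at 3.03 Å (bond order 0.04), C9-C2 at 2.64 Å (0.11).

Where does the transition state lie? The transition state comes at 22% of the stretch of the path in which the bonds change.

How high is that transition state? The climb to it comes out as a 3.3 kcal/mol barrier in electronic energy above the complex of the two partners at B3LYP-D3(BJ)/def2-SVP in the gas phase. Alongside it stands a 6.7 kcal/mol barrier in electronic energy above the complex of the two partners at ωB97M-V/def2-TZVP//B3LYP-D3(BJ)/def2-SVP in the gas phase.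

Do C7-C1 and C9-C2 change together or one after the other? Along the path C7-C1 lags behind C9-C2. Bond by bond, C9-C2 reaches half of its change at 29% of the stretch of the path in which the bonds change, and C7-C1 reaches half of its change at 73% of that stretch. The path runs in two stages through a single transition state, with no minimum between them.

The atoms to look at next are C7 and C1, with C9 and C2 beside them: at 97% of the stretch of the path in which the bonds change, the electronic energy at B3LYP-D3(BJ)/def2-SVP in the gas phase is 23.8 kcal/mol below the complex of the two partners, with C7-C1 at 1.71 Å (bond order 0.81), C9-C2 at 1.55 Å (0.99).

The point at 97% of that stretch is not the path's end: its energy stands 6.3 kcal/mol above the minimum at the product end of the path. The calculation finds a reaction energy that comes to -30.1 kcal/mol in electronic energy between the minima at the two ends of the path at B3LYP-D3(BJ)/def2-SVP in the gas phase. For steps of this kind the more reliable ωB97M-V/def2-TZVP puts the reaction energy about 9 kcal/mol lower than B3LYP-D3(BJ)/def2-SVP does, which would make it about -39 kcal/mol for this step.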